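Two molecules meet here: `[CH2:5]=[CH2:3]`, which carries only hydrogens on C3 and C5, and `N[O:8][CH2:10]/[CH:11]=[CH:6]\[NH2:2]`. In the second molecule N2 is an amino nitrogen that holds H2 and sits on the alkene carbon C6. C6 is double-bonded to C11, and C11 is joined to the methylene carbon C10. C10 bears O8, and O8 in turn bears an amino group that takes no part in the change.

The products are `[H]/[N:2]=[CH:6]/[CH:11]=[CH2:10]` and `N[O:8][CH2:3][CH3:5]`. Reading one side against the other gives the bonds that change. C5-H2 forms and C3-O8 forms, so the two-carbon partner picks up a hydrogen at one end and the oxygen at the other. H2-N2 breaks and O8-C10 breaks. Within the chain that remains, C6-N2 rises to a double bond, C6-C11 drops to a single bond, and C11-C10 rises to a double bond. C3-C5 drops to a single bond. The reacting atoms N2, H2, C5, C3, O8, C10, C11 and C6 close a ring of eight atoms at the transition state.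

Three things are open. How high is the barrier? Where on the path does the transition state lie? Do the hydrogen transfer and the oxygen transfer go together, or one after the other?

Some conventions are needed for what comes next: charges are IAO charges and bond orders are Wiberg bond orders in the IAO basis. Also, energies are given in electronic energy at B3LYP-D3(BJ)/def2-SVP in the gas phase, unless something else is named, and a barrier is counted from the complex of the two partners.

Where do the four forming and breaking bonds stand near the reactant end of the path? In the calculation, at 1% of the stretch of the path in which the bonds change the electronic energy at B3LYP-D3(BJ)/def2-SVP in the gas phase is 21.1 kcal/mol above the complex of the two partners, with C5-H2 at 1.90 Å (bond order 0.06), C3-O8 at 2.20 Å (0.09), H2-N2 at 1.03 Å (0.84), O8-C10 at 1.41 Å (0.95).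

The next thing to locate is the top. On this path the transition state comes at 31% of the stretch of the path in which the bonds change. The climb to it comes out as a barrier in electronic energy above the complex of the two partners at B3LYP-D3(BJ)/def2-SVP in the gas phase that comes to 47.9 kcal/mol. A single-point energy on the same geometries yields a barrier in electronic energy above the complex of the two partners at ωB97M-V/def2-TZVP//B3LYP-D3(BJ)/def2-SVP in the gas phase that comes to 57.3 kcal/mol.

How far have the individual bonds come at that top? For the hydrogen, H2-N2 and C5-H2 are about equally far along at the transition state. For the oxygen, which is held by C10 and reached for by C3, at the transition state, O8-C10 is less advanced than C3-O8.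

Beyond the top, the atoms to look at are H2, between N2 and C5, and O8, between C10 and C3. The computed path shows that at 51% of the stretch of the path in which the bonds change the electronic energy at B3LYP-D3(BJ)/def2-SVP in the gas phase is 40.3 kcal/mol above the complex of the two partners, with C5-H2 at 1.12 Å (bond order 0.81), C3-O8 at 1.67 Å (0.72), H2-N2 at 1.76 Å (0.11), O8-C10 at 1.62 Å (0.63).

Is there any resting place along the way? According to the energy profile, the path has a single stage.

What remains is the order of the changes. For the bond that releases the oxygen, along the path H2-N2 changes before O8-C10, and along the path O8-C10 lags behind C3-O8. For the two bonds to the hydrogen, along the path H2-N2 and C5-H2 change together.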